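`N#Cc1cccc([C:9]#[N+:7][O-:2])c1.C1CC1[C:3]#[CH:4]`

Five atoms make up the ring in which the bonds change: C9, N7 and O2 from one partner, C3 and C4 from the other. The step as drawn is `N#Cc1cccc([C:9]#[N+:7][O-:2])c1.C1CC1[C:3]#[CH:4]>>N#Cc1cccc(-[c:9]2[n:7][o:2][cH:4][c:3]2C2CC2)c1`. The step drawn here, read from left to right, is a 1,3-dipolar cycloaddition of a nitrile oxide to an alkyne.

On the left of the arrow, `N#Cc1cccc([C:9]#[N+:7][O-:2])c1` carries the chain C9, N7, O2 on a benzene ring that also bears a cyano group in the meta position; N7 has a formal positive charge and O2 a formal negative one. Its partner `[CH:4]#[C:3]C1CC1` has a triple bond C3-C4, with a cyclopropyl group on C3 and a hydrogen on C4. Two bonds form, C9-C3 and O2-C4. Each joins an end of the chain C9, N7, O2 to an end of C3-C4: C9 goes to C3, the carbon with the cyclopropyl group, and O2 goes to C4, the carbon with the hydrogen. On the right of the arrow, the five atoms stand in one ring, where C9 keeps the benzene ring, C3 keeps the cyclopropyl group and C4 keeps its hydrogen. C9-N7 and C3-C4 are drawn as triple bonds on the left of the arrow and as ring bonds on the right.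

Energies enter from here on, and for them the level is B3LYP-D3(BJ)/def2-SVP in the gas phase, the energies are given in electronic energy and a barrier is counted from the complex of the two partners, unless something else is named. Bond orders are Wiberg bond orders in the IAO basis and charges are IAO charges.

What separates C9 from C3, and O2 from C4, on the reactant side of the path? The point at 2% of the stretch of the path in which the bonds change has an electronic energy at B3LYP-D3(BJ)/def2-SVP in the gas phase of 15.0 kcal/mol above the complex of the two partners, with 2.55 Å for C9-C3 (bond order 0.07), 2.49 Å for O2-C4 (0.07).

Where does the transition state lie on the way? 26% of the stretch of the path in which the bonds change lies before the transition state. Judged by how far the bond changes have come at the transition state, 20% on average (under 40% early, over 60% late), the transition state is early; the per cent of the stretch says where it lies on the way, which is another measure.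

How high does it stand? The climb comes out as a 19.8 kcal/mol barrier in electronic energy above the complex of the two partners at B3LYP-D3(BJ)/def2-SVP in the gas phase. Beside it stands a 21.6 kcal/mol barrier in electronic energy above the complex of the two partners at ωB97M-V/def2-TZVP//B3LYP-D3(BJ)/def2-SVP in the gas phase. The path runs in one stage.

What do C9-C3 and O2-C4 look like on the product side of the path? The point at 99% of the stretch of the path in which the bonds change has an electronic energy at B3LYP-D3(BJ)/def2-SVP in the gas phase of 58.4 kcal/mol below the complex of the two partners, with 1.51 Å for C9-C3 (bond order 1.14), 1.43 Å for O2-C4 (1.08).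

The point at 99% of that stretch is not the path's end: its energy stands 13.5 kcal/mol above the minimum at the product end of the path. The step as drawn has a reaction energy that comes to -71.9 kcal/mol in electronic energy between the minima at the two ends of the path at B3LYP-D3(BJ)/def2-SVP in the gas phase.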